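In `O=[C:1]=[CH:6]Cl.C[C:7](F)=[C:2]=O>>C[C@@:7]1(F)[C:1](=O)[C@@H:6](Cl)[C:2]1=O`, which bonds have to be made and broken, and what barrier does the step have?

As drawn, from left to right, this step is a [2+2] cycloaddition of two ketenes to a cyclobutane-1,3-dione. Two bonds have to be made, C6-C2 and C1-C7, and the two carbon-carbon double bonds give way: C6-C1 drops to a single bond, and C7-C2 drops to a single bond. Nothing is broken outright, and every atom of both molecules stays in the product.

Take the two molecules in turn. The chlorinated ketene `O=[C:1]=[CH:6]Cl` has its central carbon C1 doubly bonded to an oxygen on one side and to C6 on the other, and C6 carries one hydrogen and one chlorine. The fluorinated ketene `C[C:7](F)=[C:2]=O` is built the same way around its central carbon C2, with an oxygen on one side and C7 on the other, and C7 carries a methyl group and a fluorine.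

The pairing is crosswise. The new bond C1-C7 joins the central carbon of the chlorinated ketene to the substituted end of the fluorinated ketene, and the new bond C6-C2 joins the substituted end of the chlorinated ketene to the central carbon of the fluorinated ketene.

What is new in the product is a four-membered carbon ring that runs from C1 to C6 to C2 to C7 and back to C1. C1 and C2 are now ring carbonyl carbons, and C6 and C7 each stand between them. C6 holds its hydrogen and chlorine, C7 holds its methyl group and fluorine, and both are drawn as stereocentres.

Geometries from B3LYP-D3(BJ)/def2-SVP; on them electronic energies in the gas phase, barriers from the separated molecules. Between B3LYP/def2-SVP and B3LYP-D3(BJ)/def2-SVP this step's barrier moves by -5.1 kcal/mol: from 8.3 kcal/mol to 3.2 kcal/mol. Of its class 99 steps are computed alike: for them that move has a median of -6.1 kcal/mol, and eight of ten lie between -8.0 kcal/mol and -4.8 kcal/mol: this step lies inside that span. A next step of this class computed alike: its barrier at B3LYP/def2-SVP plus the class's median, give or take 1.9 kcal/mol, is what to expect at B3LYP-D3(BJ)/def2-SVP: it held in eight of ten or more of these steps. For this step too the sum came within the allowance: 2.2 kcal/mol, 1.0 kcal/mol from its barrier at B3LYP-D3(BJ)/def2-SVP; with nothing added the two barriers lie 5.1 kcal/mol apart; this step is itself among the 99 steps counted.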